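Question: which bonds does the step below make and unmake between the labelled atoms of its two molecules, and what does the calculation give for it?

The reaction as drawn carries its groups on the reacting atoms: `COC(=O)[c:8]1[n:11][n:10][cH:2][n:1][n:4]1.C1CC1[C:3]#[CH:6]>>COC(=O)[C@:8]12[N:11]=[N:10][C@H:2]([N:1]=[N:4]1)[C:3](C1CC1)=[CH:6]2`. The step drawn here, read from left to right, is a Diels-Alder reaction of an azine with an alkyne.

In the azine, C8 bears the methyl ester group, joined through its carbonyl carbon, and C2 bears a hydrogen. Each of these two carbons has two nitrogen neighbours: N11 and N4 at C8, N10 and N1 at C2. The azine is a six-membered ring of four nitrogens and two carbons. In the alkyne, C3 bears a cyclopropyl group, a three-membered carbon ring, and C6 is the terminal carbon, with a hydrogen on it.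

On the product side stand two new bonds. C8-C6 forms, joining the ester-bearing carbon to the terminal carbon of the alkyne. C2-C3 forms, joining the hydrogen-bearing ring carbon to the cyclopropyl-bearing carbon. C6-C3, a triple bond in the alkyne, is drawn as a double bond in the product. Within the former azine ring, C8-N4, C8-N11, N1-C2 and N10-C2 each drop to a single bond, while N4-N1 and N11-N10 each rise to a double bond. The product is a bicycle with C8 and C2 as its bridgeheads, linked by three bridges of two atoms each: N11 and N10, N4 and N1, C6 and C3.

One set of geometries, optimised at B3LYP-D3(BJ)/def2-SVP, serves both levels; each reaction energy is taken between the separate, relaxed molecules of the two sides; the comparison is of electronic energies in the gas phase. This step's reaction energy is -41.8 kcal/mol at M06-2X/def2-TZVP and -44.9 kcal/mol at ωB97M-V/def2-TZVP, a shift of -3.1 kcal/mol. Among the 182 steps counted for this class, the shift has a median of -3.1 kcal/mol, eight of ten from -4.0 kcal/mol to -2.2 kcal/mol; this step is among those counted and lies inside that span. Given a further step of the class, its reaction energy at M06-2X/def2-TZVP less 3.1 kcal/mol stands for the one at ωB97M-V/def2-TZVP, allowing 0.9 kcal/mol (how far that span reaches from its median); the margin is on the shift between the two levels alone, not on how accurate either level is. Worked on this step, -41.8 kcal/mol less 3.1 kcal/mol makes -44.9 kcal/mol: the value at ωB97M-V/def2-TZVP, to the tenth; if the 3.1 kcal/mol is left out, the gap comes to 3.1 kcal/mol.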